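To find the bonds that have to be made and broken, read the labels in `C=CC[N+:7](=[CH2:6])[O-:4].Cl[C:3]#[CH:9]>>C=CC[N:7]1[CH2:6][CH:9]=[C:3](Cl)[O:4]1`. As drawn, from left to right, this step is a 1,3-dipolar cycloaddition of a nitrone to an alkyne.

What are you looking at on the left? One molecule is the nitrone. Its methylene carbon, C6, is doubly bonded to N7. N7 carries a formal positive charge, a single bond to O4 and an allyl group, and O4 carries a formal negative charge. The other molecule is chloroacetylene, with C3 and C9 joined by a triple bond. C3 bears the chlorine and C9 bears a hydrogen.

Which atoms have to meet? The methylene end of the nitrone meets the hydrogen-bearing end of the alkyne, and the new bond C6-C9 forms. The oxygen meets the chlorine-bearing end, and the new bond O4-C3 forms. So the two ends of the nitrone's three-atom chain are joined to the two ends of the triple bond.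

What becomes of the bonds already there? C6-N7 drops to a single bond, and C9-C3 drops from a triple to a double bond. As drawn, no atom leaves either molecule. At the saddle point, C3, C9, C6, N7 and O4 form a ring of five atoms. The allyl group stands on N7 on both sides of the arrow, with its own double bond drawn unchanged.

What is new in the product? It has a ring of five atoms, closed by those two new bonds. C3 now bears both chlorine and O4, and neither N7 nor O4 carries a formal charge.

On geometries from B3LYP-D3(BJ)/def2-SVP throughout: electronic energies in the gas phase, with barriers from the separated molecules. -5.7 kcal/mol: by so much this step's barrier moves from B3LYP/def2-SVP, 13.2 kcal/mol, to B3LYP-D3(BJ)/def2-SVP, 7.5 kcal/mol. Among the 194 steps of its class computed alike the median move is -7.7 kcal/mol; between -9.1 kcal/mol and -6.1 kcal/mol lie eight of ten: this step lies over the upper end of that span. In eight of ten or more of these steps the class's median, added to the barrier at B3LYP/def2-SVP, gave the barrier at B3LYP-D3(BJ)/def2-SVP to within 1.6 kcal/mol: on a next step of the class computed alike allow for that much. For this step the sum is 5.5 kcal/mol and the barrier at B3LYP-D3(BJ)/def2-SVP 7.5 kcal/mol: 2.0 kcal/mol apart, outside the allowance.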